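`C/[N+:3]([CH2-:7])=[CH:5]/C.COC(=O)OC[C:1]#[CH:6]`

Two bonds have to be made in this step, C5-C1 and C7-C6, and none has to be broken; here is the reaction as drawn: `C/[N+:3]([CH2-:7])=[CH:5]/C.COC(=O)OC[C:1]#[CH:6]>>COC(=O)OC[C:1]1=[CH:6][CH2:7][N:3](C)[C@H:5]1C`. What sort of step is it? As drawn, from left to right, this step is a 1,3-dipolar cycloaddition of an azomethine ylide to an alkyne.

Now read the partners one at a time, as you would at the board. The ylide is `C/[N+:3]([CH2-:7])=[CH:5]/C`. You see N3 with the positive charge and three neighbours: C7, C5 and a methyl group. C7 is a methylene end with the negative charge. C5 is tied to N3 by a double bond and bears a methyl group of its own. The alkyne is `COC(=O)OC[C:1]#[CH:6]`. C6 is its terminal carbon, with one hydrogen, and C1 carries a methylene group that leads on to the methyl carbonate.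

Now go to the right-hand side, `COC(=O)OC[C:1]1=[CH:6][CH2:7][N:3](C)[C@H:5]1C`. C5 is joined to C1, and C7 is joined to C6. The product holds a ring of five atoms, four carbons and one nitrogen. Walk round it by the labels: C1, C6, C7, N3, C5, and back to C1. C5-N3 drops to a single bond. C1-C6 drops to a double bond. C7-N3 is drawn single on both sides. The formal charges on N3 and C7 are gone from the drawing.

That is what the drawing can tell you; the rest has to come from the calculation, and you need its terms. For the energies, the level is B3LYP-D3(BJ)/def2-SVP in the gas phase, the energies are given in electronic energy and a barrier is counted from the complex of the two partners, unless something else is named. For the bonds, the bond orders are of Wiberg's kind, in the IAO basis and the charges are IAO charges.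

Which distances do you read at C5-C1 and C7-C6 at the opening of the stretch? Once 1% of the stretch of the path in which the bonds change lies behind, the electronic energy at B3LYP-D3(BJ)/def2-SVP in the gas phase has come to 2.0 kcal/mol above the complex of the two partners; C5-C1 measures 2.81 Å (bond order 0.06), C7-C6 measures 2.81 Å (0.08).

Where does the transition state lie? The transition state is reached at 26% of the stretch of the path in which the bonds change.

How high is it? The calculation gives a 3.6 kcal/mol barrier above the complex of the two partners, in electronic energy at B3LYP-D3(BJ)/def2-SVP in the gas phase. Beside it stands a 4.2 kcal/mol barrier above the complex of the two partners, in electronic energy at ωB97M-V/def2-TZVP//B3LYP-D3(BJ)/def2-SVP in the gas phase.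

Is that transition state early or late? Early or late is judged here by the bond orders: on average the two forming bonds have come 19% of their way at the transition state (early under 40%, late over 60%), which makes it early; the place on the way, in per cent of the stretch, is a second measure. Along the path the bonds change in one stage.

What do you see at C5-C1 and C7-C6 at the next stop? Once 51% of the stretch of the path in which the bonds change lies behind, the electronic energy at B3LYP-D3(BJ)/def2-SVP in the gas phase has come to 4.4 kcal/mol below the complex of the two partners; C5-C1 measures 2.25 Å (bond order 0.47), C7-C6 measures 2.11 Å (0.58). From the point at 51% of that stretch the energy has 73.9 kcal/mol yet to fall to the minimum at the product end of the path. The step as a whole has a -78.3 kcal/mol reaction energy between the minima at the two ends of the path, in electronic energy at B3LYP-D3(BJ)/def2-SVP in the gas phase.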